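Look at the two molecules on the board today, `[CH3:3][C:6](=O)[NH:8]C(N)N` and `[H]/N=C\[NH:8][C:6]([CH3:3])=O`. What sits on the nitrogen N8? In both molecules N8 carries the hydrogen H8 and the carbonyl carbon C6, and C6 carries the methyl carbon C3. The third group on N8 is the one change: a diaminomethyl group in the first molecule, an iminomethyl (cis) group in the second.

Now follow the atoms through the reaction of the first member, `NC(N)[NH:8][C:6](=O)[CH3:3]>>NC(N)[N:8]=[C:6]=O.[CH4:3]`. You can read the changes straight off the drawing. C3-H8 forms, N8-H8 breaks, C3-C6 breaks, and N8-C6 rises to a double bond. The second member goes through the same four changes. At the transition state N8, H8, C3 and C6 form a ring of four atoms. So where does the varied group stand? It sits directly on N8, an atom that loses a bond.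

What should that group do to the barrier? The forecaster reasoned that the iminomethyl group would draw the N8 lone pair into conjugation. It reasoned that this should stabilize the reactant and make N8 less willing to build the double bond to C6. The forecaster thought that the saturated diaminomethyl group would leave that lone pair free. The forecaster expected the diaminomethyl member to have the lower barrier and named a size for the gap.

The level is ωB97M-V/def2-TZVP//B3LYP-D3(BJ)/def2-SVP in the gas phase and the energies are given in electronic energy, unless something else is named; a barrier is counted from the minimum at the reactant end of the path. On the direction, the blind forecast that the diaminomethyl member would have the lower barrier does not hold: the barrier in electronic energy above the minimum at the reactant end of the path at ωB97M-V/def2-TZVP//B3LYP-D3(BJ)/def2-SVP in the gas phase for the iminomethyl (cis) member, 85.2 kcal/mol, is lower than that for the diaminomethyl member, 86.5 kcal/mol. The blind forecast of 2.0 kcal/mol for the gap by which the diaminomethyl member would lie below the other, both barriers taken in electronic energy above the minimum at the reactant end of the path at ωB97M-V/def2-TZVP//B3LYP-D3(BJ)/def2-SVP in the gas phase, came out 3.3 kcal/mol too large. Stated as one difference between the members, the barrier in electronic energy above the minimum at the reactant end of the path at ωB97M-V/def2-TZVP//B3LYP-D3(BJ)/def2-SVP in the gas phase of the iminomethyl (cis) member lies 1.3 kcal/mol below that of the diaminomethyl member.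

What about the transition states themselves? By bond order is meant the Wiberg bond order in the IAO basis, by charge the IAO charge, at B3LYP-D3(BJ)/def2-SVP. Start at N8, the atom that bears the group, and ask about N8-H8. N8-H8 and C3-C6 are about equally far along at the transition state of the diaminomethyl member. And in the other member? At the transition state of the iminomethyl (cis) member, N8-H8 is further along than C3-H8.

What can you say about the overall progress of the bonds, the charges on the reacting atoms and the evenness of the change? The two members are about the same in the mean share of their change in bond order that the three forming and breaking bonds have made, the charge on H8, the charge on N8, the charge on C6, the charge on C3 and the synchronicity, all at the transition state. Where does the saddle point sit along the path? The transition state is central in both members. And where does the step end? The reaction energy in electronic energy between the minima at the two ends of the path at ωB97M-V/def2-TZVP//B3LYP-D3(BJ)/def2-SVP in the gas phase for the iminomethyl (cis) member, 16.8 kcal/mol, is higher than that for the diaminomethyl member, 15.3 kcal/mol.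

You have one more pair of barriers to set side by side. The diaminomethyl member has an 84.3 kcal/mol barrier in electronic energy above the minimum at the reactant end of the path at B3LYP-D3(BJ)/def2-SVP in the gas phase for the diaminomethyl member. The iminomethyl (cis) member has an 83.2 kcal/mol barrier in electronic energy above the minimum at the reactant end of the path at B3LYP-D3(BJ)/def2-SVP in the gas phase for the iminomethyl (cis) member.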